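`[CH:6]#[N+:3][NH-:1].Fc1cc(F)cc(C[C:2]#[CH:7])c1`

A ring of five atoms carries the change in this step, and it holds C6, N3, N1, C7 and C2: `[CH:6]#[N+:3][NH-:1].Fc1cc(F)cc(C[C:2]#[CH:7])c1>>Fc1cc(F)cc(C[c:2]2[cH:6][n:3][nH:1][cH:7]2)c1`. The step drawn here, read from left to right, is a 1,3-dipolar cycloaddition of a nitrile imine to an alkyne. In `[CH:6]#[N+:3][NH-:1]`, C6 and N1 stand at the two ends of a chain through N3. In `[CH:7]#[C:2]Cc1cc(F)cc(F)c1`, C2 and C7 are the two carbons of the triple bond, and C2 carries the methylene link to the difluorinated benzene ring. Two bonds form, C6-C2 and N1-C7, and the five-membered ring of `Fc1cc(F)cc(Cc2cn[nH]c2)c1` closes.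

How high is the barrier at this one saddle point, and does the figure depend on what is counted? The setting, unless another is named: electronic energy, ωB97M-V/def2-TZVP//B3LYP-D3(BJ)/def2-SVP, the gas phase, with a barrier measured from the separated molecules. In that setting, the step meets an 8.7 kcal/mol barrier at ωB97M-V/def2-TZVP//B3LYP-D3(BJ)/def2-SVP in the gas phase, in electronic energy, above the separated molecules.

What do the vibrations of the molecules add? With zero-point energy, the step has a 9.9 kcal/mol barrier at ωB97M-V/def2-TZVP//B3LYP-D3(BJ)/def2-SVP in the gas phase, in electronic energy with zero-point energy, above the separated molecules. Enthalpy gives a 9.4 kcal/mol barrier at ωB97M-V/def2-TZVP//B3LYP-D3(BJ)/def2-SVP in the gas phase, in enthalpy, above the separated molecules.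

What does free energy make of the same saddle point? The free energy of activation is the difference in free energy between the transition state and the separated reactants in their standard state. The harmonic treatment gives a 21.4 kcal/mol barrier at ωB97M-V/def2-TZVP//B3LYP-D3(BJ)/def2-SVP in the gas phase, in free energy (harmonic, 1 atm), above the separated molecules. With the low modes after Grimme, the calculation arrives at a 22.1 kcal/mol barrier at ωB97M-V/def2-TZVP//B3LYP-D3(BJ)/def2-SVP in the gas phase, in free energy (low modes after Grimme, 1 atm), above the separated molecules. The barrier, counted from the separated molecules, rises by 12.7 kcal/mol when free energy (harmonic, 1 atm) takes the place of electronic energy at B3LYP-D3(BJ)/def2-SVP in the gas phase.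

And the standard state? Harmonic free energy then comes to a 19.5 kcal/mol barrier at ωB97M-V/def2-TZVP//B3LYP-D3(BJ)/def2-SVP in the gas phase, in free energy (harmonic, 1 M), above the separated molecules. The low-mode treatment gives a 20.2 kcal/mol barrier at ωB97M-V/def2-TZVP//B3LYP-D3(BJ)/def2-SVP in the gas phase, in free energy (low modes after Grimme, 1 M), above the separated molecules.

Now the structures stay as they are and the method changes: what does each level give? With the saddle point and the minima on both sides kept as optimised at B3LYP-D3(BJ)/def2-SVP, the barrier in electronic energy above the separated molecules in the gas phase comes to 5.8 kcal/mol at B3LYP-D3(BJ)/def2-SVP, 7.9 kcal/mol at B3LYP-D3(BJ)/def2-TZVP, 6.8 kcal/mol at PBE0-D3(BJ)/def2-TZVP, 8.4 kcal/mol at ωB97X-D/def2-SVP and 8.7 kcal/mol at ωB97M-V/def2-TZVP. How does that look against the level of the geometry itself? For one change of level, going from B3LYP-D3(BJ)/def2-SVP to B3LYP-D3(BJ)/def2-TZVP//B3LYP-D3(BJ)/def2-SVP, in electronic energy in the gas phase, raises the barrier, counted from the separated molecules, by 2.1 kcal/mol. For another, going from B3LYP-D3(BJ)/def2-SVP to ωB97X-D/def2-SVP//B3LYP-D3(BJ)/def2-SVP, in electronic energy in the gas phase, raises the barrier, counted from the separated molecules, by 2.6 kcal/mol.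

Last comes the medium: what does a continuum around the molecules do to the barrier? At B3LYP-D3(BJ)/def2-SVP, in electronic energy, a conductor-like polarizable continuum model of acetonitrile in place of the gas phase raises the barrier, counted from the separated molecules, by 2.7 kcal/mol. With a second model, at B3LYP-D3(BJ)/def2-SVP, in electronic energy, the SMD (solvation model based on density) continuum model of acetonitrile in place of the gas phase raises the barrier, counted from the separated molecules, by 2.0 kcal/mol. The next continuum offers another case: at B3LYP-D3(BJ)/def2-SVP, in electronic energy, a conductor-like polarizable continuum model of toluene in place of the gas phase raises the barrier, counted from the separated molecules, by 1.5 kcal/mol. The final model completes the set: at B3LYP-D3(BJ)/def2-SVP, in electronic energy, the SMD (solvation model based on density) continuum model of toluene in place of the gas phase moves the barrier, counted from the separated molecules, by 0.9 kcal/mol: the two values count as about the same.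

Where does the step lead, once the ring has closed? The path ends with a reaction energy of -104.3 kcal/mol at B3LYP-D3(BJ)/def2-SVP in the gas phase, in electronic energy, between the minima at the two ends of the path. It also carries a reaction energy of -106.3 kcal/mol at ωB97M-V/def2-TZVP//B3LYP-D3(BJ)/def2-SVP in the gas phase, in electronic energy, between the minima at the two ends of the path.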